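`C[C:5](=[CH2:1])[C-:2](c1ccccc1)[N+:4](C)=[CH2:8]`

C8-C1 is the bond that has to be made in `C[C:5](=[CH2:1])[C-:2](c1ccccc1)[N+:4](C)=[CH2:8]>>C[C:5]1=[C:2](c2ccccc2)[N:4](C)[CH2:8][CH2:1]1`, and it is the one new link between atoms that are unbonded in the reactant; N4-C8 drops to a single bond and C5-C1 drops to a single bond. As drawn, from left to right, this step is a 1,5-electrocyclisation of a C-vinyl azomethine ylide. In the reactant, C2 carries the formal negative charge and N4 the formal positive charge. C2 bears a phenyl group and is bonded to both N4 and C5. N4 bears a methyl group and is joined by a double bond to C8, a methylene end. C5 bears a methyl group and is joined by a double bond to C1, the other methylene end. These two ends are the termini of a chain of five atoms running through C5, C2 and N4. The product carries no formal charge on any atom. C2-C5 rises to a double bond, with the phenyl group at C2 and the methyl group at C5. The product holds a five-membered ring of four carbons and one nitrogen, with C8 and C1 as its two adjacent methylene groups. Each barrier stands above the reactant at its lowest located minimum; no structure was relaxed in a solvent model: each such model acts on the gas-phase geometries as they are; all barriers rest on electronic energies from B3LYP-D3(BJ)/def2-SVP. The barrier of this step is 10.4 kcal/mol in a conductor-like polarizable continuum model of acetonitrile, 10.1 kcal/mol in the SMD (solvation model based on density) continuum model of acetonitrile: the change of model shifts the barrier by -0.3 kcal/mol. With 169 steps of this class counted, the median of the shifts is -0.5 kcal/mol, and -0.6 kcal/mol to -0.3 kcal/mol is the span of eight in ten; this step, itself counted, lies at the upper edge of that span. Turning to a further step of this class, take 0.5 kcal/mol off its barrier in the conductor-like model of acetonitrile to estimate the one in the SMD model of acetonitrile, the margin being 0.2 kcal/mol, the farthest that the span runs from its median; the margin is on the shift alone, not on how true either model is. This step's barrier by the rule is 10.4 kcal/mol less 0.5 kcal/mol, which is 9.9 kcal/mol, and the calculation in the SMD model of acetonitrile has 10.1 kcal/mol, so that 0.2 kcal/mol lies between the two, inside the margin; had nothing been taken off, 0.3 kcal/mol would lie between the two.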